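Which bonds change in `CC(C)[C:4]1=[CH:12][CH2:5][CH2:13][CH:7]=[C:2]1C.Cl[C:1]#[CH:10]>>CC(C)[c:4]1[c:2](C)[cH:7][cH:13][cH:5][cH:12]1.Cl[CH:1]=[CH2:10]`, and how high is the barrier of this step?

In the cyclohexadiene an isopropyl group sits on C4 and a methyl group on C2, and these two ring carbons are bonded to each other. The reacting ring atoms C5 and C13 are neighbouring methylene carbons, with the alkene carbon C12 beside C5 and the alkene carbon C7 beside C13. The drawn ring double bonds are C12-C4 and C2-C7. In the alkyne, C1 bears the chlorine and C10 bears a hydrogen.

The step drawn here, read from left to right, is a transfer of two hydrogens from a cyclohexadiene to an alkyne, drawn as one step.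

H13 sits on C13 and H5 on C5, and the bonds H13-C13 and C5-H5 break. H13 is received by C10 and H5 by C1: H13-C10 and H5-C1 form. C10-C1 changes from a triple bond to a double bond. In the ring, C13-C5, C13-C7, C5-C12 and C4-C2 gain double-bond character, and C12-C4 and C2-C7 lose double-bond character. New in the products are a benzene ring, where C5 and C13 each bear one hydrogen, and an alkene, where C1 bears the chlorine and the former H5 and C10 bears two hydrogens, the former H13 among them.

B3LYP-D3(BJ)/def2-SVP for energies, geometries and harmonic frequencies alike, ideal gases at 298.15 K and 1 atm each; in this class two molecules meet at the saddle point, and barriers count from the separated molecules. From electronic to Gibbs free energy a barrier adds three changes: zero-point energy, thermal enthalpy, and entropy times minus the temperature. In electronic energy the barrier is 22.3 kcal/mol, in free energy 29.7 kcal/mol: this step's correction comes to +7.4 kcal/mol. Taken alone the entropy term amounts to +10.7 kcal/mol; joining two freely moving molecules into one unit at the saddle point trades translation and rotation for vibration. Over 46 counted steps of the class: a median correction of +7.6 kcal/mol, +7.1 kcal/mol to +9.1 kcal/mol for four in five; this step's correction lies inside that range. For a further step of the class: its electronic barrier plus 7.6 kcal/mol, margin 1.5 kcal/mol: enough in at least four of five counted steps. On this step the rule predicts 29.9 kcal/mol, the calculation finds 29.7 kcal/mol, 0.2 kcal/mol away, inside the margin. With the geometries unchanged, a better level, ωB97M-V/def2-TZVP, gives this step an electronic barrier of 33.3 kcal/mol.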